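The bonds to make and break, by atom label, in `O=c1o[cH:8][cH:9][cH:5][cH:3]1.Br[CH:1]=[CH2:4]>>O=C1O[C@H:8]2[CH:9]=[CH:5][C@@H:3]1[CH2:4][C@@H:1]2Br`: C3-C4 and C8-C1 are new on the product side, and no pair of atoms drawn as bonded on the left ends up apart on the right. As drawn, from left to right, this step is a Diels-Alder reaction of a 2-pyrone with an alkene. The left side holds two molecules: the pyrone, a six-membered ring with one ring oxygen and a carbonyl carbon next to it, and bromoethene, an alkene of two carbons. The pyrone reacts at its ring carbons C3 and C8: C3 carries the carbonyl carbon and C8 carries the ring oxygen. Bromoethene reacts at both alkene carbons: C1 carries the bromine and C4 is the methylene end. The new bonds join C3 to C4 and C8 to C1, which puts the bromine-bearing carbon directly on the oxygen-bearing carbon. In the drawing, C4-C1 drops to a single bond. Within the ring, C9-C8 and C3-C5 each drop to a single bond, and C5-C9 rises to a double bond. The right side is one molecule, a bridged lactone, with C3 and C8 as bridgeheads linked by three two-atom bridges: the ester unit, C9 with C5, and C4 with C1. The drawing of this product fixes the configuration at C8, C3 and C1. A single level serves throughout, B3LYP-D3(BJ)/def2-SVP in the gas phase, for geometries and harmonic frequencies too; in this class two molecules become one; a reaction energy here is the product side's energy less the reactant side's, taken between the separate, relaxed molecules of the two sides. For this step the calculation gives a reaction energy of -27.6 kcal/mol in electronic energy and of -22.8 kcal/mol with zero-point energy: its correction is +4.8 kcal/mol. Every vibration keeps some energy even at absolute zero, its zero-point energy; two molecules end as one, so free motion has turned into further vibrations, and the product side holds more zero-point energy. Leaving the class aside and counting all 22,029 computed steps in which two molecules become one, none larger than 28 non-hydrogen atoms, the corrections centre on a median of +4.5 kcal/mol, with four in five between +3.4 kcal/mol and +5.6 kcal/mol; a step of an unknown class can go by this: add 4.5 kcal/mol to its electronic reaction energy, give or take 1.1 kcal/mol. That margin comes from the classes counted, most of them cycloadditions, and holds less often outside them. In this one class 317 steps are counted: median correction +4.5 kcal/mol, four fifths of them between +4.1 kcal/mol and +4.9 kcal/mol; the step told here stands inside that range. The class's rule gives a further step's reaction energy with zero-point energy as its electronic reaction energy plus 4.5 kcal/mol, give or take 0.4 kcal/mol, that range's farthest reach from its median; such a margin covers the correction alone and says nothing of how accurate either reaction energy is. Here the rule by the count of molecules yields -23.1 kcal/mol and the calculation -22.8 kcal/mol: a gap of 0.3 kcal/mol, inside that rule's margin of 1.1 kcal/mol. By the class's median, -27.6 kcal/mol plus 4.5 kcal/mol, the estimate for this step is -23.1 kcal/mol: a gap of 0.3 kcal/mol to the computed -22.8 kcal/mol, inside the class's margin of 0.4 kcal/mol; of the two rules neither lands nearer.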